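Let us put the step on the board: `c1c([C@@H](c2ccc(cc2)NC(=O)c2ccc(-[c:9]3[n:7][n:10][c:1](C)[n:3][n:11]3)cc2)n2ccnc2)cccc1.[C@H]12[CH:8]=[CH:4][C@@H](C2)CC1>>[N:3]1[C@@:1]2(C)[C@H:4]3[C@H]4C[C@@H]([C@H:8]3[C@:9]([N:11]=1)(c1ccc(C(=O)Nc3ccc(cc3)[C@H](c3ccccc3)n3ccnc3)cc1)[N:7]=[N:10]2)CC4`. Look at what sits on the reacting atoms. C1 carries a methyl group. C9, across the ring, carries a benzene ring, and that ring bears an amide at its opposite position; the amide nitrogen leads out to a further benzene ring with a carbon that holds a phenyl ring and an imidazole. Each of these two ring carbons has two nitrogens beside it: N3 and N10 on C1, N11 and N7 on C9. On the other side of the board, C8 and C4 are the two alkene carbons of the norbornene, each with one hydrogen and each bonded to a bridgehead carbon.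

The reaction is a cycloaddition of an alkene to a tetrazine, as far as the bicycle that still holds nitrogen.

Two bonds form, C9-C8 and C1-C4. C8-C4 becomes a single bond. In the ring of the substrate, N11-C9, C9-N7, C1-N3 and C1-N10 drop to single bonds, while N3-N11 and N7-N10 rise to double bonds.

The methyl end and the aryl end of the substrate differ, and that gives us our questions. Which of the two new bonds is the shorter one at the saddle point? Which partner gives up charge there? And how large is the barrier? The neural network potential OrbMol v2 gave both geometries and energies. The potential aims to copy ωB97M-V/def2-TZVPD. A small network trained on similar steps at the potential's target DFT level corrected geometries and energies alike.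

Take the lengths. C1-C4 in the transition state, 2.15 Å, is shorter than C9-C8, 2.20 Å. Beside that picture we set C9-C8 measuring 1.56 Å at the end of the path and C1-C4 measuring 1.55 Å in the path's last minimum.

Next, GFN2-xTB supplied both the charges and the Wiberg bond orders. How far have the bonds changed at the transition state? The two new bonds show a C9-C8 bond order of 0.26 at the saddle and a C1-C4 bond order of 0.29. Between the alkene carbons we read a C8-C4 bond order of 1.52. Around C9 the ring has an N11-C9 bond order of 1.25 and a C9-N7 bond order of 1.22. Around C1 it has a C1-N3 bond order of 1.25 and a C1-N10 bond order of 1.22. The two nitrogen pairs show an N3-N11 bond order of 1.51 and an N7-N10 bond order of 1.55.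

Which way has charge moved between the partners? The substrate has taken up electron density at the transition state, and the norbornene has given up electron density at the transition state.

Now the height. For the energies, numbers mean gas-phase electronic energy, measured from the two partners' complex. The calculation gives the saddle point a 14.8 kcal/mol barrier. Where does the step stand once C9-C8 and C1-C4 are made? For the whole step we find a -22.2 kcal/mol reaction energy between the path's two minima. The barrier is counted from a single arrangement and conformer of the partners, and a lower one is not ruled out.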